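`C[C:4](=O)[N:7](C)/[C:1](C)=[N:5]/c1ccc([N+](=O)[O-])cc1`

Start with what you can see in the drawing. N7 carries the acetyl group through C4, and it also carries a methyl group. C1 bears a methyl group of its own, stands between the two nitrogens and is double-bonded to N5. N5 carries a para-nitrophenyl ring. Here is the step: `C[C:4](=O)[N:7](C)/[C:1](C)=[N:5]/c1ccc([N+](=O)[O-])cc1>>C[C:4](=O)[N:5](c1ccc([N+](=O)[O-])cc1)/[C:1](C)=[N:7]/C`. As drawn, from left to right, this step is a 1,3-shift of an acyl group between the two nitrogens of an amidine. C4-N5 forms and C4-N7 breaks, while N7-C1 rises to a double bond and C1-N5 drops to a single bond.

What should this cost? The forecaster pictured C4 bonded to both nitrogens at once. The forecaster reasoned that C4 must become tetrahedral as both nitrogens close in on it. The forecaster reasoned that the para-nitrophenyl group should make N5 a poorer nucleophile and the attack on C4 harder. The forecaster thought that the double bond of the amidine could shift readily to support a polarized transition structure.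

And where should the step end? The forecaster expected the aryl ring on N5 to gain from conjugation with the double bond in the reactant. The forecaster argued that acetyl and aryl on one nitrogen would compete for its lone pair in the product. It concluded that the product should lie above the reactant.

Now fix the convention: energies are given in electronic energy at ωB97M-V/def2-TZVP//B3LYP-D3(BJ)/def2-SVP in the gas phase, unless something else is named, and a barrier is counted from the reactant at its lowest located minimum. The calculation gives a barrier of 31.8 kcal/mol in electronic energy above the reactant at its lowest located minimum at ωB97M-V/def2-TZVP//B3LYP-D3(BJ)/def2-SVP in the gas phase. The blind forecast of 31.0 kcal/mol for the barrier in electronic energy above the reactant at its lowest located minimum at ωB97M-V/def2-TZVP//B3LYP-D3(BJ)/def2-SVP in the gas phase was 0.8 kcal/mol too low, which counts as a hit.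

What does zero-point energy do? Going from electronic energy to electronic energy with zero-point energy at B3LYP-D3(BJ)/def2-SVP in the gas phase lowers the barrier, counted from the reactant at its lowest located minimum, by 1.7 kcal/mol. You arrive at a barrier of 30.1 kcal/mol in electronic energy with zero-point energy above the reactant at its lowest located minimum at ωB97M-V/def2-TZVP//B3LYP-D3(BJ)/def2-SVP in the gas phase.

The enthalpy of activation is the heat content of the saddle point minus that of the reactant, with zero-point and thermal energy included. For this step you have a barrier of 30.1 kcal/mol in enthalpy above the reactant at its lowest located minimum at ωB97M-V/def2-TZVP//B3LYP-D3(BJ)/def2-SVP in the gas phase.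

And free energy? Here you find a barrier of 31.0 kcal/mol in free energy (harmonic, 1 atm) above the reactant at its lowest located minimum at ωB97M-V/def2-TZVP//B3LYP-D3(BJ)/def2-SVP in the gas phase. Going from electronic energy to free energy (harmonic, 1 atm) at B3LYP-D3(BJ)/def2-SVP in the gas phase moves the barrier, counted from the reactant at its lowest located minimum, by 0.8 kcal/mol, which counts as about the same. Treat the low modes after Grimme and you get a barrier of 30.2 kcal/mol in free energy (low modes after Grimme, 1 atm) above the reactant at its lowest located minimum at ωB97M-V/def2-TZVP//B3LYP-D3(BJ)/def2-SVP in the gas phase. Then comes the standard state: you have a barrier of 31.0 kcal/mol in free energy (harmonic, 1 M) above the reactant at its lowest located minimum at ωB97M-V/def2-TZVP//B3LYP-D3(BJ)/def2-SVP in the gas phase and a barrier of 30.2 kcal/mol in free energy (low modes after Grimme, 1 M) above the reactant at its lowest located minimum at ωB97M-V/def2-TZVP//B3LYP-D3(BJ)/def2-SVP in the gas phase.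

From where do you count? Every barrier so far counts from the reactant at its lowest located minimum. Take the minimum at the reactant end of the path as your zero, and you have a barrier of 30.7 kcal/mol in electronic energy above the minimum at the reactant end of the path at ωB97M-V/def2-TZVP//B3LYP-D3(BJ)/def2-SVP in the gas phase.

Where does the step lead? The path closes with a reaction energy of 5.3 kcal/mol in electronic energy between the minima at the two ends of the path at ωB97M-V/def2-TZVP//B3LYP-D3(BJ)/def2-SVP in the gas phase. You also meet a reaction energy of 6.9 kcal/mol in electronic energy between the minima at the two ends of the path at B3LYP-D3(BJ)/def2-SVP in the gas phase. You finally have a reaction energy of 6.4 kcal/mol in electronic energy between the separate, relaxed molecules of the two sides at ωB97M-V/def2-TZVP//B3LYP-D3(BJ)/def2-SVP in the gas phase. The blind forecast of 4.0 kcal/mol for the reaction energy in electronic energy between the separate, relaxed molecules of the two sides at ωB97M-V/def2-TZVP//B3LYP-D3(BJ)/def2-SVP in the gas phase was 2.4 kcal/mol too low.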